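`c1cncc([C:2]2=[CH:6][C:8](=[O:1])[C:7](=[O:4])[O:10]2)c1>>c1cncc([C:2]([CH:6]=[C:8]=[O:1])=[O:10])c1.[C-:7]#[O+:4]`

`FC(F)[C:2]1=[CH:6][C:8](=[O:1])[C:7](=[O:4])[O:10]1>>FC(F)[C:2]([CH:6]=[C:8]=[O:1])=[O:10].[C-:7]#[O+:4]`

One class holds both reactions shown: taken from left to right as drawn, either one is a loss of carbon monoxide from a furan-2,3-dione to an alpha-oxoketene.

Both the 3-pyridyl member and the difluoromethyl member start from the same ring of five atoms, four carbons and one oxygen. On the left-hand side of each reaction, this ring runs from O10 through C2, C6, C8 and C7 back to O10, with a double bond between C2 and C6 and carbonyl oxygens O1 on C8 and O4 on C7. The right-hand side of each reaction holds two molecules: carbon monoxide, made of C7 and O4, and an open chain with all the other atoms. That chain runs from the ketone at C2 through C6 to the ketene end, C8 with O1. Two bonds break, the same two in both reactions: O10-C7 and C7-C8. Every bond on the right-hand side joins atoms already bonded on the left. O10-C2 rises to a double bond, C8-C6 rises to a double bond, C6-C2 drops to a single bond, and C7-O4 rises to a triple bond. The one group that is changed is a 3-pyridyl ring in one member and a difluoromethyl group in the other. On both sides this group stands on C2, an atom whose bonds change, and O10, next to C2, is one end of the broken O10-C7 bond.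

Only the kind of energy changes; level and medium stay B3LYP-D3(BJ)/def2-SVP and the gas phase; reactants and products keep the structures optimised at B3LYP-D3(BJ)/def2-SVP, where their harmonic frequencies are computed as well; lower means more negative or less positive, and a lower member is named only where the two differ by more than 1.0 kcal/mol; for both members the reaction energy is taken between the separate, relaxed molecules of the two sides, right-hand side less left-hand side; the zero-point-corrected energy of a molecule is its electronic energy together with what its harmonic vibrations hold at absolute zero.

In electronic energy the reaction energy of the 3-pyridyl member is 21.4 kcal/mol and that of the difluoromethyl member 16.5 kcal/mol; the difluoromethyl member's reaction energy is the lower of the two, by 4.9 kcal/mol.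

In the zero-point-corrected energy, 17.1 kcal/mol is computed as the reaction energy of the 3-pyridyl member, 12.1 kcal/mol as that of the difluoromethyl member: the difluoromethyl member is lower in reaction energy by 5.0 kcal/mol.

Subtracting the 3-pyridyl member's reaction energy from the difluoromethyl member's gives the energy of a formal exchange: the difluoromethyl member's reaction forwards, the 3-pyridyl member's backwards.

As the kind of energy changes, the 3-pyridyl member's reaction energy shifts by -4.3 kcal/mol, the difluoromethyl member's by -4.4 kcal/mol; the difference between the two changes by 0.1 kcal/mol, from -4.9 kcal/mol to -5.0 kcal/mol.

Within the class (341 counted pairs from 235 reactions), the median sizes are 4.3 kcal/mol for the shift of a reaction energy and 0.1 kcal/mol for the change of a difference; in eight pairs out of ten the change stays at 0.2 kcal/mol or less; 196 pairs can be ranked in electronic energy, and in the zero-point-corrected energy the ranking is unchanged in 193, reversed in none and lost, as too close, in 3; this pair was itself counted.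

On a further pair from this class, take the difference in the zero-point-corrected energy to be its value in electronic energy: within 0.2 kcal/mol of that value eight times out of ten; the lower member stays the lower in 193 of 196 pairs that can be ranked; single reaction energies are shifted at least twice as much, 4.3 kcal/mol against 0.1 kcal/mol in the median; agreement between the two settings is counted; the accuracy of the harmonic treatment is a separate matter.

This pair's own difference changes by 0.1 kcal/mol between the two settings, within the rule's 0.2 kcal/mol; in electronic energy as in the zero-point-corrected energy, the lower reaction energy belongs to the difluoromethyl member.

How often such an estimate holds was counted on some computed cases of the class; for further cases it may hold less often.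

The electronic reaction energies are better taken from ωB97M-V/def2-TZVP, which on the same geometries gives +13.4 kcal/mol for the 3-pyridyl member and +9.9 kcal/mol for the difluoromethyl member.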